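Note to self: one saddle point, and I want all of its barriers straight. As drawn: `Clc1ccccc1[N:5]=[N+:7]=[N-:3].CO/[CH:1]=[CH:2]/C#N>>CO[C@@H:1]1[N:5](c2ccccc2Cl)[N:7]=[N:3][C@H:2]1C#N`. On the azide, N5 carries the phenyl ring, with chlorine on the ring carbon next to the one bonded to N5. N7 is the central nitrogen and N3 the terminal one. On the alkene, C1 bears the methoxy group and C2 bears the cyano group.

The step drawn here, read from left to right, is a 1,3-dipolar cycloaddition of an azide to an alkene.

N5-C1 and N3-C2 are the two new bonds. C1-C2 drops to a single bond, and so does N5-N7. The new ring has five atoms: C1, N5, N7, N3 and C2.

So what is open? How high is the barrier of this step? Which kind of energy does a given number belong to, and from which starting point is it counted?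

My convention for these notes: energies are given in electronic energy at ωB97M-V/def2-TZVP//B3LYP-D3(BJ)/def2-SVP in the gas phase and a barrier is counted from the separated molecules, unless something else is named. On that footing the step has a barrier that comes to 19.7 kcal/mol above the separated molecules, in electronic energy at ωB97M-V/def2-TZVP//B3LYP-D3(BJ)/def2-SVP in the gas phase.

Now the kinds of energy, one at a time. With zero-point energy brought in, the calculation finds a barrier that comes to 20.4 kcal/mol above the separated molecules, in electronic energy with zero-point energy at ωB97M-V/def2-TZVP//B3LYP-D3(BJ)/def2-SVP in the gas phase. Enthalpy is next, and there the step has a barrier that comes to 20.0 kcal/mol above the separated molecules, in enthalpy at ωB97M-V/def2-TZVP//B3LYP-D3(BJ)/def2-SVP in the gas phase. The harmonic free energy brings a barrier that comes to 33.3 kcal/mol above the separated molecules, in free energy (harmonic, 1 atm) at ωB97M-V/def2-TZVP//B3LYP-D3(BJ)/def2-SVP in the gas phase. Treating the low modes differently brings a barrier that comes to 34.3 kcal/mol above the separated molecules, in free energy (low modes after Grimme, 1 atm) at ωB97M-V/def2-TZVP//B3LYP-D3(BJ)/def2-SVP in the gas phase.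

That leaves the standard state. For a dissolved species, the standard state of a free energy is the reference concentration at which that species is taken, a fixed amount of substance per litre. The harmonic treatment on this footing comes out as a barrier that comes to 31.4 kcal/mol above the separated molecules, in free energy (harmonic, 1 M) at ωB97M-V/def2-TZVP//B3LYP-D3(BJ)/def2-SVP in the gas phase. The low-mode treatment on the same footing comes out as a barrier that comes to 32.4 kcal/mol above the separated molecules, in free energy (low modes after Grimme, 1 M) at ωB97M-V/def2-TZVP//B3LYP-D3(BJ)/def2-SVP in the gas phase.

From where is the barrier counted? With two partners there is a second zero, and it gives the step a barrier that comes to 28.3 kcal/mol above the complex of the two partners, in electronic energy at ωB97M-V/def2-TZVP//B3LYP-D3(BJ)/def2-SVP in the gas phase. The free-energy figure on that zero is a barrier that comes to 29.1 kcal/mol above the complex of the two partners, in free energy (low modes after Grimme, 1 M) at ωB97M-V/def2-TZVP//B3LYP-D3(BJ)/def2-SVP in the gas phase.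

How far apart do the two zeros lie? Counted from the complex of the two partners the barrier in electronic energy at B3LYP-D3(BJ)/def2-SVP in the gas phase is 10.4 kcal/mol higher than counted from the separated molecules. The depth of the complex is no sharp number here: in a double-zeta basis close partners borrow each other's basis functions, and that lowers both the complex and the transition state by a few kcal/mol against the separated molecules.

Where does the step lead? The path ends with a -14.3 kcal/mol reaction energy between the minima at the two ends of the path, in electronic energy at ωB97M-V/def2-TZVP//B3LYP-D3(BJ)/def2-SVP in the gas phase. The same minima show a -5.9 kcal/mol reaction energy between the minima at the two ends of the path, in electronic energy at B3LYP-D3(BJ)/def2-SVP in the gas phase.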